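What would the forecaster think on seeing `C=[C:3](C)[C:9](=O)[OH:5]` beside `C=[CH:3]C` and `O=[C:9]=[O:5]`? The forecaster thought of a loss of carbon dioxide through a small ring of reacting atoms.

I read the drawings myself. In the reactant C3 carries a methyl group, a methylene end and the carboxyl carbon C9. H5 sits on O5. In the products the former H5 sits on C3, and C9 and O5 belong to carbon dioxide. So C3-H5 forms. O5-H5 breaks. C9-C3 breaks. The reacting atoms H5, O5, C9 and C3 make a ring of four atoms at the transition state.

Now the forecaster's reasoning. The forecaster reasoned that the hydroxyl bond would have to bend sharply inward toward C3. It reasoned that C3 would offer no lone pair to take up H5. The forecaster thought that only the electrons of the breaking bond from C9 to C3 could receive the hydrogen, and it thought that the neighbouring double bond would help somewhat. The forecaster saw no larger ring available and expected the barrier to be high.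

For the height, the forecaster reasoned from saturated acids that lose carbon dioxide in the same manner. It reasoned that a vinylic carbon should carry developing carbanion character better than a saturated one. It thought that the methyl group and the double bond would add some polarisability. The forecaster argued that the loss of conjugation between alkene and carboxyl group should push the other way. Weighing these, it guessed a barrier somewhat below the saturated case.

For the look of the transition state, the forecaster argued that a nearly balanced reaction energy should put it in the middle. It expected the bond from C9 to C3 to be stretched but not gone. It expected H5 to be pulled well off O5. The forecaster concluded that both breaking bonds would be partly broken.

The energies are electronic energies at B3LYP-D3/TZVP in the gas phase, each side as the set optimised it, each molecule on its own: the energies and the saddle point come from the RGD1 data set, which assigned the saddle point to this reaction with a trained classifier and reports no path followed from it at a DFT level. Ours are the bond orders (Wiberg, IAO basis) and the IAO charges, at B3LYP-D3(BJ)/def2-SVP on the set's geometries.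

I take the geometry before anything else. The hydrogen comes up now. The optimised saddle point has an O5-H5 distance of 1.41 Å at the transition state. On that distance: the forecast of 1.30 Å for O5-H5 came out 0.11 Å too short, which counts as a hit. On the other side of H5 I find a C3-H5 distance of 1.30 Å.

Next the carbon-carbon bond. The saddle point shows a C9-C3 distance of 1.76 Å. The forecast of 1.85 Å for C9-C3 came out 0.09 Å too long, which counts as a hit.

How far has each bond come in bond order? For the hydrogen's two bonds: O5-H5 has made 69% of its change in bond order, and C3-H5 has made 44% of its change in bond order. For the bond to the carboxyl carbon: C9-C3 has made 40% of its change in bond order. I set the two breaking bonds side by side: the bond order of C9-C3 at the transition state, 0.58, is larger than that of O5-H5, 0.26. The bond inside the departing carbon dioxide shows up as C9-O5 with a bond order of 1.41 at the transition state. One figure covers the lot: on average the three forming and breaking bonds stand at 51% of their change in bond order. As to where the saddle point stands, the blind forecast that the transition state would be central holds: the transition state is central.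

Now the energies. The calculation gives a reaction energy that comes to -4.8 kcal/mol. For the way back there is a reverse barrier above the separate products that comes to 73.1 kcal/mol. Forward, the climb comes out as a 68.3 kcal/mol barrier above the reactant. Against that height, the blind forecast of 64.0 kcal/mol for the barrier came out 4.3 kcal/mol too low.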